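`[Pd:5]([CH2:4][CH2:3]c1cccc(c1CNC(c1c(C)cccc1)=O)F)(<-[P:6](c1ccccc1-c1ccccc1)(C(C)(C)C)C(C)(C)C)[Br:2]`

The fluorinated ring on C3, with its amide arm on the neighbouring ring carbon, stays the same on both sides of this step, and Pd5 keeps P6 and Br2 throughout. Here is the step, colleague to colleague: `[Pd:5]([CH2:4][CH2:3]c1cccc(c1CNC(c1c(C)cccc1)=O)F)(<-[P:6](c1ccccc1-c1ccccc1)(C(C)(C)C)C(C)(C)C)[Br:2]>>[PdH:5]<-1(<-[CH2:4]=[CH:3]1c1cccc(c1CNC(c1c(C)cccc1)=O)F)(<-[P:6](C(C)(C)C)(c1ccccc1-c1ccccc1)C(C)(C)C)[Br:2]`. In kind, the step is a beta-hydride elimination at palladium. An arrow shows a ligand atom that lends electrons to the metal, and arrows from neighbouring carbons stand together for one side-on hold. OrbMol v2 (a neural network potential) gave both energies and geometries. On the left, C3 carries the aryl ring and one hydrogen besides H3, and C4 is the methylene carbon on the metal. At the start Pd5 bears a biphenylyl di-tert-butylphosphine and bromide. In the drawing Pd5-H3 forms while C3-H3 breaks; C3 joins Pd5 as part of the bound alkene. At the start H3 and C3 are held by Pd5 in an agostic contact, which the drawing omits. On Pd5, C4 lies opposite P6 at the start and the former H3 opposite Br2 at the end, and no rearranged form was examined.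

A blind forecast came first, made from the drawing, the type of step and a note on the start, with no number in hand. The forecaster took the start for a tight alkyl palladium species, held square by the side-on contact from C3-H3, with the bulky phosphine keeping other ligands away, and reasoned that H3 had only to slide onto Pd5 while C3 and C4 became a side-on alkene. It judged that the benzylic C3 gained conjugation with the aryl ring, helping both the saddle point and the end, while flattening at C3 partly relieved the crowding of the amide arm against the phosphine. It reasoned that bromide, a weak opposing ligand, favoured a strong Pd5-H3 bond, and that swapping the alkyl for a weaker alkene donor opposite the phosphine cost little, as the phosphine then held on more tightly. Losing the agostic contact cost some energy in its view, and it took such alkene hydrides to lie slightly uphill of stabilised alkyls, which pointed to a small barrier and a modest climb. From that uphill step it concluded that the saddle point came late, with Pd5-H3 almost formed and C3-H3 well stretched.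

OrbMol v2 aims to copy ωB97M-V/def2-TZVPD; a small network trained at that level on like steps corrected the electronic energies. The calculation then followed the step from the outset through the top to the finish. Gas-phase electronic energy is meant, measured from the first minimum. It gives a barrier of 1.3 kcal/mol. A single starting conformer lies behind the barrier. On the barrier the forecaster said 5.5 kcal/mol, which is 4.2 kcal/mol too high. The end lies 2.1 kcal/mol below the start. On end minus start the forecaster said 3.5 kcal/mol, which is 5.6 kcal/mol too high. In one direction, forward or back, the barrier is near the error of the method. Zero-point energy is left out of the electronic energies, while a hydrogen moves in this step.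

Now the geometry, starting with the moving hydrogen. C3-H3 passes from 1.21 Å at the outset to 1.62 Å at the top. On C3-H3 at the transition state the forecaster offered 1.48 Å, which is 0.14 Å too short. Pd5-H3 moves from 1.55 Å at the top to 1.51 Å at the finish. The guess of 1.60 Å for Pd5-H3 in the transition structure ended up 0.05 Å too long. Next come the carbons of the alkene. At the outset Pd5-C3 is 2.30 Å, at the top 2.27 Å. Pd5-C4 comes to 2.13 Å at the top, against 2.01 Å at the outset and 2.32 Å at the finish. At the outset C4-C3 is 1.48 Å, at the top 1.40 Å, at the finish 1.36 Å. Last come the two ligands that stay on the metal. Pd5-P6 runs from 2.42 Å at the outset to 2.35 Å at the top and to 2.29 Å at the finish. At the outset Pd5-Br2 is 2.48 Å, at the top 2.53 Å, at the finish 2.58 Å.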